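Faced with `Cl/[CH:9]=[CH:7]/[CH:1]=[CH2:5].N#C[C:3](C#N)=[CH2:6]>>N#C[C:3]1(C#N)[C@@H:9](Cl)[CH:7]=[CH:1][CH2:5][CH2:6]1`, the forecaster thought first of the two cyano groups on C3. The forecaster reasoned that they would make the unsubstituted terminus C6 the electrophilic carbon. That carbon should be the one that likes to bond first. It thought that the chlorine on C9 would act as a weak pi donor.

What do the drawn structures themselves settle? As drawn, from left to right, this step is a Diels-Alder reaction. Partner A is `[CH2:5]=[CH:1]/[CH:7]=[CH:9]/Cl`, which bears C1, C5, C7 and C9, and partner B is `[CH2:6]=[C:3](C#N)C#N`, which bears C3 and C6. C5 is a methylene end and C9 carries the chlorine; C6 is a methylene end and C3 carries both cyano groups. Two bonds must form, C5-C6 and C9-C3, and they close a ring of six carbon atoms. In that ring C1-C7 is the one double bond.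

How long should the two new bonds be at the transition state? The forecaster expected C5-C6 to be the short contact, since it joins two unsubstituted carbons and takes in the electrophilic end of the dienophile. It expected C9-C3 to stay long, since it joins the chlorinated carbon to the carbon that bears both cyano groups.

What should the transition state look like as a whole? The forecaster reasoned that the reaction would be strongly exothermic. It concluded that the transition state should lie early, with one of the two bonds hardly formed.

How high should the climb be? The forecaster judged the dicyano molecule to be highly activated. It concluded that the barrier should be low.

What does the calculation make of the two contacts? The optimised structure has a C5-C6 distance of 2.01 Å at the transition state. The forecast of 2.05 Å for C5-C6 turned out 0.04 Å too long, which counts as a hit. The other forming bond shows a C9-C3 distance of 2.75 Å. The forecast of 2.75 Å for C9-C3 turned out exactly right, which counts as a hit. For scale, the finished bonds show a C5-C6 distance of 1.53 Å at the product end of the path and a C9-C3 distance of 1.56 Å.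

How far have the bonds come at this point? The bond orders are of Wiberg's kind, in the IAO basis and the charges are IAO charges. The calculation assigns a bond order of 0.50 for C5-C6 at the transition state and a bond order of 0.14 for C9-C3. Within partner A the structure has a bond order of 1.42 for C5-C1, a bond order of 1.33 for C1-C7 and a bond order of 1.56 for C7-C9, and partner B shows a bond order of 1.36 for C6-C3. Expressed as progress, C5-C6 stands at 48% of its change in bond order, and C9-C3 stands at 15% of its change in bond order. On average the two forming bonds stand at 31% of their change in bond order. The blind forecast that the transition state would be early holds: the transition state is early.

Which way has charge moved between the partners? Partner A has given up 0.24 e of charge at the transition state, and partner B has taken up 0.24 e of charge at the transition state. Here the level is B3LYP-D3(BJ)/def2-SVP in the gas phase, energies are told in enthalpy and a barrier is measured from the separated molecules, save where something else is named. On the orbital side, the gap from the HOMO of partner B to the LUMO of partner A, 7.4 eV, is larger than the gap from the HOMO of partner A to the LUMO of partner B, 3.5 eV.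

What does the step cost, and what does it release? The step as a whole comes with a -38.1 kcal/mol reaction energy in enthalpy between the separate, relaxed molecules of the two sides at B3LYP-D3(BJ)/def2-SVP in the gas phase. For the saddle point, the 15.2 kcal/mol of electronic energy to distort partner A, the 9.9 kcal/mol of electronic energy to distort partner B and the electronic interaction energy of -19.3 kcal/mol between them add up to the barrier of 5.8 kcal/mol in electronic energy above the separated molecules at B3LYP-D3(BJ)/def2-SVP in the gas phase. The climb itself comes out as a 6.8 kcal/mol barrier in enthalpy above the separated molecules at B3LYP-D3(BJ)/def2-SVP in the gas phase. The blind forecast of 12.0 kcal/mol for the barrier in enthalpy above the separated molecules at B3LYP-D3(BJ)/def2-SVP in the gas phase turned out 5.2 kcal/mol too high. With the geometries unchanged, a better level, ωB97M-V/def2-TZVP, gives this step an electronic barrier of 13.5 kcal/mol.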